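Note to self on this addition. The forecaster could see the structures, the bonds that change, the level of theory, the medium and what was asked, but it saw no energy, no length and no other number from the calculation.

The reaction as drawn: `c12ccc(c([C@H]3C[C:9](C(O3)=O)=[CH2:4])c2cccc1)OCc1ccccc1.[CH2:8][N:7](C)C>>c1ccccc1COc1c(c2ccccc2cc1)[C@@H]1OC([C:9](C1)[CH2:4][CH2:8][N:7](C)C)=O`

The drawing shows an addition of a carbon radical at the methylene end of an alkene that bears a carbonyl group.

Reading the drawing: the ring of the substrate has five atoms, namely C9, the carbonyl carbon, the ring oxygen, the carbon bearing the naphthyl group and a methylene carbon. The naphthyl group carries a benzyloxy group. C4 is the exocyclic methylene carbon. In the radical, C8 carries the unpaired electron and is bonded to N7, which also bears two methyl groups. In the product, C4-C8 is a new bond, C4-C9 becomes single and C9 carries the unpaired electron.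

The forecaster reasoned that the lone pair on N7 would make the radical strongly nucleophilic. It expected the conjugated ester group to lower the acceptor orbital of the alkene and to concentrate its coefficient at C4. The forecaster argued that a carbon-carbon sigma bond would replace a pi bond. It also thought that the product radical would gain from delocalisation into the carbonyl group. It expected a strongly exothermic step. The forecaster concluded that such a polarity-matched addition should have an early transition state with a long forming bond. It reasoned that the exothermicity and charge-transfer assistance would push C4-C8 toward the long side.

For the barrier, the forecaster pictured the radical held by dispersion and weak contacts with the lactone and the large aromatic system. It reasoned that the radical might be bound elsewhere and would have to move to the alkene terminus. It expected some of that stabilisation to be given up at the addition geometry.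

Now the calculation. The neural network potential OrbMol v2 yielded the coordinates and energies. For the energies, the measure is gas-phase electronic energy, from the complex of the two partners.

How high is the step? The computation shows a 4.4 kcal/mol barrier. The blind guess of 5.0 kcal/mol for the barrier lies 0.6 kcal/mol over the calculated value. Next comes a reaction energy of -20.7 kcal/mol, between the two end minima. Only one starting arrangement and conformer of the partners was followed.

On to the geometry. The alkene bond shows C4-C9 at 1.32 Å at the reactant end, C4-C9 measuring 1.35 Å in the transition state and C4-C9 measuring 1.48 Å at the path's product end. At the radical carbon, the optimised structures have N7-C8 of length 1.38 Å at the path's reactant end, N7-C8 measuring 1.37 Å in the transition structure and N7-C8 measuring 1.45 Å in the path's last minimum. The new bond shows C4-C8 measuring 1.56 Å at the product end of the path and C4-C8 measuring 2.38 Å in the transition state. The guess of 2.35 Å for C4-C8 is 0.03 Å shorter than the calculated value. The potential aims to copy ωB97M-V in def2-TZVPD.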